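`CC[S+:6]([CH2:9][CH3:1])[CH-:7]c1cccc([N+](=O)[O-])c1`

Which groups sit on the reacting atoms? S6 carries a positive formal charge and bears two ethyl groups and C7. C7 carries a negative formal charge and bears one hydrogen and a benzene ring. On that ring a nitro group stands meta to the carbon that holds C7, and it is drawn with its own positive nitrogen and negative oxygen. The step as drawn is `CC[S+:6]([CH2:9][CH3:1])[CH-:7]c1cccc([N+](=O)[O-])c1>>[CH2:1]=[CH2:9].CC[S:6][CH2:7]c1cccc([N+](=O)[O-])c1`. As drawn, from left to right, this step is an alpha',beta elimination of a free sulfonium ylide over five centres, the ylide carbon taking the beta hydrogen, giving an alkene and a sulfide.

Which of the two ethyl groups takes part? It is the labelled one: C9 is bound to S6 and bears two hydrogens, and its methyl carbon, C1, bears H1 and two other hydrogens. How are C7 and H1 connected in the reactant? You can trace the path along the drawn bonds from C7 to S6, from S6 to C9, from C9 to C1 and from C1 to H1. Now, which bonds change? H1-C7 forms, H1-C1 breaks and C9-S6 breaks. C1-C9 rises to a double bond.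

What is new in the products? One molecule is ethene, with C1 and C9 joined by the new double bond. The other is a neutral sulfide: C7 now bears two hydrogens and no formal charge, and S6 has no formal charge and two carbon neighbours.

In this class one molecule passes through the saddle point; its barriers here are measured from the reactant at its lowest located minimum, at B3LYP-D3(BJ)/def2-SVP, gas phase, on that level's own geometries and harmonic frequencies. The zero-point energy is the vibrational energy left at absolute zero; the saddle point's share less the starting point's is added to the electronic barrier. This step's correction, -2.7 kcal/mol, is the barrier with zero-point energy, 11.7 kcal/mol, less the electronic barrier, 14.4 kcal/mol. Counted over 62 of the class's steps, the correction has a median of -2.2 kcal/mol; the middle four fifths reach from -2.4 kcal/mol to -1.9 kcal/mol; the step told here lies under that range. The electronic barrier of a further step, lowered by 2.2 kcal/mol, estimates the barrier with zero-point energy; the margin, 0.3 kcal/mol, was enough for at least four in five counted steps. Applied here the rule yields 12.2 kcal/mol, the calculation 11.7 kcal/mol; that leaves 0.5 kcal/mol, which is outside the margin. This step's electronic barrier is better taken from ωB97M-V/def2-TZVP, which on the same geometries gives 23.7 kcal/mol.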